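`Cl[C:4]([CH:10]=[C:9]=[O:7])=[O:5].C[C:8](c1ccoc1)=[O:1]>>C[C@:8]1(c2ccoc2)[O:5][C:4](Cl)=[CH:10][C:9](=[O:7])[O:1]1`

`C[C:4](=[O:5])[CH:10]=[C:9]=[O:7].C[C:8](c1ccoc1)=[O:1]>>C[C:4]1=[CH:10][C:9](=[O:7])[O:1][C@@:8](C)(c2ccoc2)[O:5]1`

The pair shown is made of two reactions of a single class: from left to right as drawn, a [4+2] cycloaddition of an alpha-oxoketene with a carbonyl compound to a 1,3-dioxin-4-one each time.

A single group separates the two reactions: the chloro member has a chlorine atom on C4 where the methyl member has a methyl group. The left-hand side of each holds two molecules. One is the alpha-oxoketene, in which C4 carries that group, the carbonyl oxygen O5 and C10, and C10 begins the ketene chain through C9 to O7. The other, the same in both members, is a ketone: C8 is double-bonded to O1 and carries a methyl group and a furan ring. The right-hand side of each is one molecule, a six-membered ring running through C8, O5, C4, C10, C9 and O1. Two bonds are new in it, O5-C8 and C9-O1. O5-C4, C10-C9 and C8-O1 each drops to a single bond, and C4-C10 rises to a double bond. The changed group stands on C4 on both sides, an atom whose bonds to O5 and C10 change. C4 is itself no end of either new bond: it is bonded to O5, an end of O5-C8, and C9-O1 lies further off, past C10.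

The four reaction energies are electronic energies, computed for the gas phase; reaction energies are ranked with their signs, the more negative being the lower, and not ranked at 1.0 kcal/mol or less apart; reactants and products keep the structures optimised at B3LYP-D3(BJ)/def2-SVP, at whichever level their energy is computed; a reaction energy is, for both members, the difference between the separate, relaxed molecules of the two sides, left-hand side subtracted from right-hand side. At M06-2X/def2-TZVP the reaction energy of the chloro member is -19.0 kcal/mol and that of the methyl member -28.6 kcal/mol, so that the methyl member lies 9.6 kcal/mol lower. At ωB97M-V/def2-TZVP, -17.8 kcal/mol is computed as the reaction energy of the chloro member, -27.5 kcal/mol as that of the methyl member: the methyl member is lower in reaction energy by 9.7 kcal/mol. Run the methyl member's reaction forwards and the chloro member's backwards, on paper: the energy of that exchange is the methyl member's reaction energy less the chloro member's. Putting ωB97M-V/def2-TZVP in place of M06-2X/def2-TZVP shifts the chloro member's reaction energy by +1.2 kcal/mol and the methyl member's by +1.1 kcal/mol; the difference between the two changes by 0.1 kcal/mol, from -9.6 kcal/mol to -9.7 kcal/mol. For 824 pairs from 468 reactions of the class, the median sizes are 1.9 kcal/mol for the shift of a reaction energy and 0.3 kcal/mol for the change of a difference; in eight pairs out of ten the change stays at 0.5 kcal/mol or less; a lower member is named at M06-2X/def2-TZVP in 567 pairs; at ωB97M-V/def2-TZVP that member stays lower in 527, gives way in none, and the call is too close in 40; that count includes this pair. On a further pair from this class, the difference at ωB97M-V/def2-TZVP can be put equal to the one at M06-2X/def2-TZVP, a rule that is off by 0.5 kcal/mol or less eight times out of ten; the ranking is kept in 527 of 567 ranked pairs; one reaction energy alone shifts by 1.9 kcal/mol in the median, at least double the 0.3 kcal/mol of a difference; agreement between the two settings is counted; the accuracy of either level is a separate matter. Held against that rule, this pair's difference changes by 0.1 kcal/mol, within the rule's 0.5 kcal/mol; and the methyl member keeps the lower reaction energy from M06-2X/def2-TZVP to ωB97M-V/def2-TZVP.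

How often such an estimate holds was counted on some computed cases of the class; for further cases it may hold less often.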